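`C/[N+:3]([CH2-:9])=[CH:4]/C.c1coc([C:7]#[CH:2])n1`

Student: Which bonds change when these two molecules react, and what does the path look like?

Tutor: Let us begin with the ring of five atoms in which the bonds change: N3, C4, C2, C7 and C9. Three of them come from one molecule and two from the other, and all five stay in view from here on. The reaction as drawn is `C/[N+:3]([CH2-:9])=[CH:4]/C.c1coc([C:7]#[CH:2])n1>>C[N:3]1[CH2:9][C:7](c2ncco2)=[CH:2][C@@H:4]1C`. The step drawn here, read from left to right, is a 1,3-dipolar cycloaddition of an azomethine ylide to an alkyne.

Take the left side atom by atom. In `C/[N+:3]([CH2-:9])=[CH:4]/C`, N3 bears a positive formal charge, and C9, a methylene end, bears a negative one. N3 is joined to C9 by a single bond and to C4 by a double bond, and it also carries a methyl group. C4 carries a hydrogen and a second methyl group. The chain C9, N3, C4 thus has a charged carbon at one end and a doubly bonded carbon at the other. In `c1coc([C:7]#[CH:2])n1`, C7 and C2 share a triple bond. C7 carries the oxazole ring, joined through the ring carbon between oxygen and nitrogen, and C2 carries a hydrogen.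

Now the right side, `C[N:3]1[CH2:9][C:7](c2ncco2)=[CH:2][C@@H:4]1C`. Two bonds form, C4-C2 and C9-C7, and they close the ring. C4-N3 drops to a single bond, and C2-C7 is drawn double where it was triple. N3 is neutral there and keeps its methyl group, C4 keeps its methyl group and has become a stereocentre, and C7 keeps the oxazole ring.

We can now walk the path from the reactant end. What follows is electronic energy at B3LYP-D3(BJ)/def2-SVP in the gas phase, with each barrier counted from the complex of the two partners, wherever nothing else is named. The bond orders are of Wiberg's kind, in the IAO basis. The path runs in one stage.

Where on that path does the transition state lie? The transition state lies at 22% of the stretch of the path in which the bonds change. Keep your eye on C4-C2 and C9-C7 here: 22% of the way along the stretch of the path in which the bonds change, the electronic energy at B3LYP-D3(BJ)/def2-SVP in the gas phase lies 3.0 kcal/mol above the complex of the two partners; C4-C2 measures 2.37 Å (bond order 0.25), C9-C7 measures 2.69 Å (0.14).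

How high is the barrier? The calculation gives a 3.0 kcal/mol barrier at B3LYP-D3(BJ)/def2-SVP in the gas phase, in electronic energy, above the complex of the two partners. Beside it stands a 4.1 kcal/mol barrier at ωB97M-V/def2-TZVP//B3LYP-D3(BJ)/def2-SVP in the gas phase, in electronic energy, above the complex of the two partners.

How far have the two forming bonds come at the transition state? At the transition state the two forming bonds stand, on average, at 17% of their change in bond order; under 40% counts as early and over 60% as late, so it is early; the per cent of the stretch measures something else, the place on the way.

Stay with C4-C2 and C9-C7 for the next stop on the path: 50% of the way along the stretch of the path in which the bonds change, the electronic energy at B3LYP-D3(BJ)/def2-SVP in the gas phase lies 7.0 kcal/mol below the complex of the two partners; C4-C2 measures 1.91 Å (bond order 0.68), C9-C7 measures 2.37 Å (0.42).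

The path goes on beyond the point at 50% of that stretch: the energy there is still 73.7 kcal/mol above the minimum at the product end of the path. The step has a -80.7 kcal/mol reaction energy at B3LYP-D3(BJ)/def2-SVP in the gas phase, in electronic energy, between the minima at the two ends of the path.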